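Bonds at stake in `C/[CH:4]=[N:1]\O.N=[C:7]=[O:3]>>[H]/N=[C:7]1/[O:3][CH:4](C)[N:1]1O`: N1-C7, C4-O3, C7-O3 and C4-N1. This step is classed by the bonds that change in it: a carbon-nitrogen bond forms, a carbon-oxygen bond forms, a carbon-nitrogen double bond becomes a single bond and a carbon-oxygen double bond becomes a single bond; the other members are steps that start from two molecules, taken from a public data set and computed anew, that share this pattern. Of a structure only the changing bonds, and which of them have an atom in common, decide on membership; 9 non-hydrogen atoms is the largest member's size. One molecule, acetaldehyde oxime, has C4 carrying a methyl group and one hydrogen, double-bonded to N1, and N1 carrying a hydroxyl group. The other, isocyanic acid, has C7 in the middle of two double bonds, one to O3 and one to a nitrogen that bears a hydrogen. Each molecule offers one double bond to the step, C4-N1 from the oxime and C7-O3 from the acid. N1, the oxime nitrogen, forms a new bond to C7, the carbon of the acid. O3, the acid's oxygen, forms a new bond to C4, the oxime carbon. C4-N1 drops to a single bond, and C7-O3 drops to a single bond. At the saddle point C4, N1, C7 and O3 are the reacting atoms, in a ring of four atoms. The product has a new four-membered ring running C7, O3, C4, N1 and back to C7. In it C4 now bears the methyl group, a hydrogen, O3 and N1; N1 bears C7, C4 and the hydroxyl group; C7 bears O3, N1 and a double bond to the imino nitrogen. Geometries from B3LYP-D3(BJ)/def2-SVP; on them electronic energies in the gas phase, barriers from the separated molecules. -4.0 kcal/mol: by so much this step's barrier moves from B3LYP/def2-SVP, 52.5 kcal/mol, to B3LYP-D3(BJ)/def2-SVP, 48.5 kcal/mol. The 88 steps of its class computed alike show -4.7 kcal/mol in the median for that change, eight of ten between -5.9 kcal/mol and -3.9 kcal/mol: this step lies inside that span. For a next step computed alike expect the barrier at B3LYP-D3(BJ)/def2-SVP within 1.2 kcal/mol of its barrier at B3LYP/def2-SVP plus the class's median: eight of ten or more of the counted steps lay inside. If nothing is added, this step's barrier at B3LYP/def2-SVP is 4.0 kcal/mol off the one at B3LYP-D3(BJ)/def2-SVP; adding the median gives 47.8 kcal/mol and leaves 0.7 kcal/mol: within the allowance. This step is itself among the 88 steps counted.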